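I start with the drawing: `Clc1ccc([C:5]#[N+:8][S-:3])cc1.C1CC1[C:7]#[CH:6]>>Clc1ccc(-[c:5]2[n:8][s:3][c:7](C3CC3)[cH:6]2)cc1`. C5 carries the chlorophenyl ring and sits in a triple bond to N8. N8 carries S3. On the left, the three atoms C5, N8 and S3 form a chain. S3 has the formal negative charge and N8 the formal positive one. The chlorine stands para to the carbon joined to C5. On the other molecule, C7 carries the cyclopropyl ring. C6 is the terminal alkyne carbon and carries a hydrogen. C6-C7 is the triple bond there.

Now the right side. I walk round its ring: C5, N8, S3, C7, C6, and back to C5. That ring has five members. S3 links N8 to C7 in it. C6 links C7 to C5. So C5-C6 forms, and S3-C7 forms. The chlorophenyl ring stays on C5, the cyclopropyl ring stays on C7, and the hydrogen stays on C6. Every atom on the left stands on the right, and nothing leaves. Two bonds form, and I see none drawn to break.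

The step drawn here, read from left to right, is a 1,3-dipolar cycloaddition of a nitrile sulfide to an alkyne.

I fix my terms now. For every number below, energies are given in electronic energy at B3LYP-D3(BJ)/def2-SVP in the gas phase, unless something else is named, and a barrier is counted from the complex of the two partners. For the bonds, by bond order is meant the Wiberg bond order in the IAO basis. The path has a single stage.

Where does the transition state lie? The transition state comes at 20% of the stretch of the path in which the bonds change. Judged by how far the bond changes have come, the transition state is early.

And how high is that point? The calculation gives a barrier of 15.9 kcal/mol in electronic energy above the complex of the two partners at B3LYP-D3(BJ)/def2-SVP in the gas phase. Right beside it stands a barrier of 18.7 kcal/mol in electronic energy above the complex of the two partners at ωB97M-V/def2-TZVP//B3LYP-D3(BJ)/def2-SVP in the gas phase.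

I take C5 and C6, then S3 and C7. How long are C5-C6 and S3-C7 at a point on the path, and what bond order do they carry? At 25% of the stretch of the path in which the bonds change the electronic energy at B3LYP-D3(BJ)/def2-SVP in the gas phase is 15.2 kcal/mol above the complex of the two partners, with C5-C6 at 2.15 Å (bond order 0.35), S3-C7 at 2.82 Å (0.25).

I stay with C5, C6, S3 and C7 and move on along the path. Where do C5-C6 and S3-C7 stand at a point on the product side? At 98% of that stretch the energy is -58.9 kcal/mol, with C5-C6 at 1.47 Å (bond order 1.18), S3-C7 at 1.88 Å (1.08).

At 98% of that stretch the path is not yet at its end: the energy there lies 13.1 kcal/mol above the minimum at the product end of the path. The whole path carries a -72.0 kcal/mol reaction energy in electronic energy between the minima at the two ends of the path at B3LYP-D3(BJ)/def2-SVP in the gas phase. With the geometries unchanged, a better level, ωB97M-V/def2-TZVP, gives this step a reaction energy of -79.9 kcal/mol.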